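`COC[C@H:3]1[CH:8]=[CH:9][CH2:5][S@@:6](=O)[O:7]1`

A: Take the six-membered ring of the reactant: C3, C8, C9, C5, S6 and O7 in sequence, with a double bond between C8 and C9.

B: Show me the step as drawn.

A: It runs `COC[C@H:3]1[CH:8]=[CH:9][CH2:5][S@@:6](=O)[O:7]1>>COC/[CH:3]=[CH:8]/[CH:9]=[CH2:5].O=[S:6]=[O:7]`.

B: Read it off, bond by bond.

A: C5-S6 breaks, and C3-O7 breaks. These are the two single bonds between the ring carbons and the sulfur and oxygen atoms.

B: That leaves the four ring carbons as a chain, C3, C8, C9 and C5. Give me their bonds.

A: C5-C9 rises to a double bond. C8-C3 rises to a double bond. C9-C8 drops to a single bond. On the other fragment, O7-S6 rises to a double bond, next to the oxygen that S6 already holds by a double bond.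

B: Name the substituent too.

A: C3 carries the methoxymethyl group, and the drawing keeps it there on both sides. C5 bears no group and ends up as a terminal methylene.

B: Put a name on the step.

A: As drawn, from left to right, this step is a retro-hetero-Diels-Alder loss of sulfur dioxide from a sultine to a diene.

B: Two bonds break in that ring, and I want to follow them along the path. Which conventions hold for what comes now?

A: Barriers are counted from the minimum at the reactant end of the path; unless something else is named they are given in electronic energy, in the gas phase, at B3LYP-D3(BJ)/def2-SVP. The bond orders are of Wiberg's kind, in the IAO basis.

B: Look at C5-S6 and C3-O7 on the climb. How long are they, and where does the energy stand?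

A: At 24% of the stretch of the path in which the bonds change the electronic energy at B3LYP-D3(BJ)/def2-SVP in the gas phase is 14.2 kcal/mol above the minimum at the reactant end of the path, with C5-S6 at 2.10 Å (bond order 0.63), C3-O7 at 1.69 Å (0.71).

B: Where does the transition state lie?

A: The transition state lies at 44% of the stretch of the path in which the bonds change.

B: How high does the path go there?

A: The calculation gives a barrier of 20.1 kcal/mol in electronic energy above the minimum at the reactant end of the path at B3LYP-D3(BJ)/def2-SVP in the gas phase. Beside it stands a barrier of 23.6 kcal/mol in electronic energy above the minimum at the reactant end of the path at ωB97M-V/def2-TZVP//B3LYP-D3(BJ)/def2-SVP in the gas phase.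

B: How far have the bond changes come at that transition state?

A: Judged by how far the bond changes have come at the transition state, 57% on average (under 40% early, over 60% late), the transition state is central; the per cent of the stretch says where it lies on the way, which is another measure. Along the path the bonds change in one stage.

B: Go on beyond the transition state. What do C5-S6 and C3-O7 show there?

A: At 75% of the stretch of the path in which the bonds change the electronic energy at B3LYP-D3(BJ)/def2-SVP in the gas phase is 15.4 kcal/mol above the minimum at the reactant end of the path, with C5-S6 at 2.57 Å (bond order 0.17), C3-O7 at 2.37 Å (0.11). The point at 75% of that stretch is not the path's end: its energy stands 7.2 kcal/mol above the minimum at the product end of the path. The calculation finds a reaction energy in electronic energy between the minima at the two ends of the path at B3LYP-D3(BJ)/def2-SVP in the gas phase that comes to 8.2 kcal/mol.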